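`Oc1co[cH:2][n:6]1`

A: Three atoms make up the ring in which the bonds change at the saddle point: C2, H2 and N6. The step is `Oc1co[cH:2][n:6]1>>Oc1c[o+][c-:2][nH:6]1`.

B: Read it off the drawing for me.

A: In `Oc1co[cH:2][n:6]1` the carbon C2 lies between the ring oxygen and N6, and it carries H2. C2 and N6 are direct neighbours. The hydrogen moves from one to the other. C2-H2 breaks and N6-H2 forms.

B: And the product?

A: `Oc1c[o+][c-:2][nH:6]1` keeps the five-membered ring and the hydroxyl group. As drawn, C2 now has a formal negative charge and the ring oxygen a formal positive one. N6 bears the hydrogen.

B: So one atom migrates to the adjacent position, and charges appear in the drawing. How high is the climb, and where does the far minimum lie?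

A: A convention comes before any number: unless something else is named, an energy here is an electronic energy at B3LYP-D3(BJ)/def2-SVP in the gas phase, and a barrier is counted from the minimum at the reactant end of the path. All the geometries, the saddle point and the minima on both sides of it, were optimised there.

B: Then start with that level.

A: For the migration of H2 the calculation gives a barrier of 78.0 kcal/mol in electronic energy above the minimum at the reactant end of the path at B3LYP-D3(BJ)/def2-SVP in the gas phase. For the product side it gives a reaction energy of 35.8 kcal/mol in electronic energy between the minima at the two ends of the path at B3LYP-D3(BJ)/def2-SVP in the gas phase.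

B: What happens to the number when the dispersion correction is left off, with functional and basis set kept?

A: That is a single point on the same set of geometries, and the calculation gives a barrier of 78.1 kcal/mol in electronic energy above the minimum at the reactant end of the path at B3LYP/def2-SVP//B3LYP-D3(BJ)/def2-SVP in the gas phase. As for the shift, going from B3LYP-D3(BJ)/def2-SVP to B3LYP/def2-SVP//B3LYP-D3(BJ)/def2-SVP, in electronic energy in the gas phase, moves the barrier, counted from the minimum at the reactant end of the path, by 0.2 kcal/mol, which counts as about the same.

B: And the far minimum there?

A: The calculation gives a reaction energy of 36.0 kcal/mol in electronic energy between the minima at the two ends of the path at B3LYP/def2-SVP//B3LYP-D3(BJ)/def2-SVP in the gas phase.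

B: Now change both functional and basis set. Which way does the barrier move, and by how much?

A: Again as single points, the calculation gives a barrier of 75.8 kcal/mol in electronic energy above the minimum at the reactant end of the path at ωB97M-V/def2-TZVP//B3LYP-D3(BJ)/def2-SVP in the gas phase. Against the level of the geometries, going from B3LYP-D3(BJ)/def2-SVP to ωB97M-V/def2-TZVP//B3LYP-D3(BJ)/def2-SVP, in electronic energy in the gas phase, lowers the barrier, counted from the minimum at the reactant end of the path, by 2.2 kcal/mol.

B: And the energy of the step itself?

A: For that the calculation gives a reaction energy of 33.9 kcal/mol in electronic energy between the minima at the two ends of the path at ωB97M-V/def2-TZVP//B3LYP-D3(BJ)/def2-SVP in the gas phase.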